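`O=[N+]([O-])c1ccc([C:3](/[CH:1]=[CH:6]\[CH3:2])=[O:9])cc1>>O=[N+]([O-])c1ccc(/[C:3](=[CH:1]/[CH:6]=[CH2:2])[OH:9])cc1`

`N#C[C:3](/[CH:1]=[CH:6]\[CH3:2])=[O:9]>>N#C/[C:3](=[CH:1]/[CH:6]=[CH2:2])[OH:9]`

One class holds both reactions shown: taken from left to right as drawn, either one is a [1,5] sigmatropic shift of hydrogen from a methyl group, cis to the carbonyl group, to the oxygen of an enone or enal, giving a dienol.

One swap between the two: the 4-nitrophenyl member carries a 4-nitrophenyl group on C3, and the cyano member carries a cyano group there. Left-hand side, both members: an open chain with C2 as a methyl carbon holding H2, a double bond C6-C1, and a carbonyl C3-O9, with C3 joined to C1. Right-hand side, both members: a dienol, with the former H2 now on O9 as a hydroxyl hydrogen and C2 as a terminal methylene carbon. Bond changes, same for both: H2-O9 is the new bond, and H2-C2 is lost. C2-C6 rises to a double bond, and C1-C3 rises to a double bond. C6-C1 drops to a single bond, and C3-O9 drops to a single bond. Note for later: on both sides the changed group sits right on C3, an atom whose bonds change. In the 4-nitrophenyl member, a ring carbon is the atom bonded to C3, and the nitro group stands para to that ring carbon. In the cyano member, the cyano carbon is the atom bonded to C3.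

The same structures, those optimised in the gas phase, are used in both media; only the medium changes; the reaction energies stay electronic and at B3LYP-D3(BJ)/def2-SVP; two reaction energies within 1.0 kcal/mol of each other are too close to call; otherwise the more negative one is named as the lower; right-hand side less left-hand side, taken between the reactant and the product, each at its lowest located minimum: that is either member's reaction energy.

The 4-nitrophenyl member's reaction energy in the gas phase amounts to 8.4 kcal/mol, the cyano member's to 6.2 kcal/mol; the difference comes to 2.2 kcal/mol, and the lower value belongs to the cyano member.

The reaction energies in a conductor-like polarizable continuum model of acetonitrile are 6.9 kcal/mol (the 4-nitrophenyl member) and 4.7 kcal/mol (the cyano member); the cyano member's reaction energy is the lower of the two, by 2.2 kcal/mol.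

Subtracting the 4-nitrophenyl member's reaction energy from the cyano member's gives the energy of a formal exchange: the cyano member's reaction forwards, the 4-nitrophenyl member's backwards.

The step from the gas phase to the conductor-like model of acetonitrile changes the reaction energy of the 4-nitrophenyl member by -1.5 kcal/mol and that of the cyano member by -1.5 kcal/mol; the difference is -2.2 kcal/mol both times: unchanged to the tenth.

From 120 reactions of this class 148 pairs were formed and counted: 0.3 kcal/mol is the median size of a difference's change, 1.1 kcal/mol that of a reaction energy's shift; in eight pairs out of ten the change is 0.7 kcal/mol or less; ranking is possible in the gas phase for 89 pairs: in the conductor-like model of acetonitrile the ranking comes out the same in 85, opposite in none, too close to call in 4; this pair was itself counted for the class.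

For one more pair from the class, the difference in the gas phase serves as the estimate in the conductor-like model of acetonitrile, to within 0.7 kcal/mol eight times out of ten; the ranking is kept in 85 of 89 ranked pairs; one reaction energy alone shifts by 1.1 kcal/mol in the median, at least double the 0.3 kcal/mol of a difference; whether the continuum model is right in itself, these counts do not say.

The rule holds exactly here: the difference is the same to the tenth at both settings; the ranking is the same both times: the cyano member lies lower in the gas phase and in the conductor-like model of acetonitrile.

How often such an estimate holds was counted on some computed cases of the class; for further cases it may hold less often.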